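`Br[C:6]([CH:3]=[CH2:9])=[CH2:5].C/[N:8]=[CH:2]/C1CCC1`

The bonds I have to make are C9-C2 and C5-N8, and the drawing is `Br[C:6]([CH:3]=[CH2:9])=[CH2:5].C/[N:8]=[CH:2]/C1CCC1>>C[N:8]1[CH2:5][C:6](Br)=[CH:3][CH2:9][C@H:2]1C1CCC1`. Nothing in that drawing is cut outright, yet the double bonds get reshuffled: C2-N8 drops to a single bond, C9-C3 drops to a single bond, C6-C5 drops to a single bond, and C3-C6 rises to a double bond. Bromine stays on C6, the methyl group stays on N8, and the cyclobutyl group stays on C2, which is a stereocentre in the product. Reading round the product, N8, C5, C6, C3, C9 and C2 make up a ring of six atoms, with its double bond at C3-C6.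

The step drawn here, read from left to right, is a hetero-Diels-Alder reaction of a diene with a heterodienophile.

The saddle point and the minima on both sides were optimised at B3LYP-D3(BJ)/def2-SVP, and every other level here is a single point on those geometries. Two things matter to me before I plan anything around this step. How high is the barrier to joining these two molecules, and how far does that figure depend on the level I pick? And how much energy comes out once the ring is closed?

Here the level is B3LYP-D3(BJ)/def2-SVP in the gas phase, energies are told in electronic energy and a barrier is measured from the separated molecules, save where something else is named. I take the shifts before the barriers, on the same structures each time. To start with, from B3LYP-D3(BJ)/def2-SVP to B3LYP/6-31G(d)//B3LYP-D3(BJ)/def2-SVP the barrier, counted from the separated molecules, rises by 10.1 kcal/mol; both barriers are in electronic energy in the gas phase. Next, from B3LYP-D3(BJ)/def2-SVP to PBE0-D3(BJ)/def2-TZVP//B3LYP-D3(BJ)/def2-SVP the barrier, counted from the separated molecules, moves by 0.8 kcal/mol: the two values count as about the same; both barriers are in electronic energy in the gas phase. Then, from B3LYP-D3(BJ)/def2-SVP to ωB97X-D/def2-SVP//B3LYP-D3(BJ)/def2-SVP the barrier, counted from the separated molecules, rises by 2.6 kcal/mol; both barriers are in electronic energy in the gas phase.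

Now the heights themselves. The barrier in electronic energy above the separated molecules in the gas phase, always with the saddle point and the minima on both sides as optimised at B3LYP-D3(BJ)/def2-SVP, comes to 16.3 kcal/mol at B3LYP-D3(BJ)/def2-SVP, 26.4 kcal/mol at B3LYP/6-31G(d), 17.1 kcal/mol at PBE0-D3(BJ)/def2-TZVP and 18.9 kcal/mol at ωB97X-D/def2-SVP.

Now the step as a whole, from the separate molecules to the closed ring. The level of the geometry gives a reaction energy of -34.9 kcal/mol between the separate, relaxed molecules of the two sides, in electronic energy at B3LYP-D3(BJ)/def2-SVP in the gas phase. Beside it stands a reaction energy of -24.3 kcal/mol between the separate, relaxed molecules of the two sides, in electronic energy at B3LYP/6-31G(d)//B3LYP-D3(BJ)/def2-SVP in the gas phase. Next comes a reaction energy of -37.9 kcal/mol between the separate, relaxed molecules of the two sides, in electronic energy at PBE0-D3(BJ)/def2-TZVP//B3LYP-D3(BJ)/def2-SVP in the gas phase. The remaining single point gives a reaction energy of -42.9 kcal/mol between the separate, relaxed molecules of the two sides, in electronic energy at ωB97X-D/def2-SVP//B3LYP-D3(BJ)/def2-SVP in the gas phase.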